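The problem as it is set: the reactant `C=C(C)[C@H](O)ON` gives two products, `C=C=CO` and `CON`, in one step, written with labels as `C=[C:2]([CH3:3])[C@H:9](O)[O:5]N>>C=[C:2]=[CH:9]O.N[O:5][CH3:3]`. How high is the barrier, and what is the reaction energy? On the convention of the answer: the level is B3LYP-D3/TZVP in the gas phase and the energies are given in electronic energy, unless something else is named; a barrier is counted from the reactant as the data set optimised it on its own. The energies are the RGD1 data set's own, at B3LYP-D3/TZVP; the set assigned the saddle point to this reaction with a trained classifier and reports no path followed from it at a DFT level; bond orders and charges are ours, at B3LYP-D3(BJ)/def2-SVP on the data set's geometries.

The solution begins with the drawn structures. In the reactant, C2 carries the methyl carbon C3 and is bonded to C9. C9 bears a hydroxyl group and O5, and O5 bears an amino group. In the products, C3 is found on O5, and C2 sits in the middle of two cumulated double bonds. Three bonds therefore have to be dealt with as drawn: C3-O5 forms, C3-C2 breaks, and C9-O5 breaks. In addition C9-C2 rises to a double bond. The four reacting atoms C2, C3, O5 and C9 make up a ring of four atoms at the transition state.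

What does such a ring cost? The forecaster reasoned that a saturated carbon handed from C2 to O5 would want a roughly linear line of leaving carbon, migrating carbon and receiving oxygen. It reasoned that a ring of four atoms could not offer this without a severe penalty in its angles. The forecaster judged a methyl group to be a poor migrating group beside hydrogen, and it thought that the driving force would be limited. It also expected some polar help from the hydroxyl group on C9 and from the amino group on O5, and it concluded that the barrier would be very high.

For this step the calculation gives a barrier of 104.9 kcal/mol in electronic energy at B3LYP-D3/TZVP in the gas phase (above the reactant as the data set optimised it on its own). On the height of the barrier, the blind forecast of 58.0 kcal/mol for the barrier in electronic energy at B3LYP-D3/TZVP in the gas phase (above the reactant as the data set optimised it on its own) came out 46.9 kcal/mol too low. The balance between the two sides comes out as a reaction energy of 45.8 kcal/mol in electronic energy at B3LYP-D3/TZVP in the gas phase (between the molecules of the two sides, each as the data set optimised it on its own). For the back reaction the calculation gives a reverse barrier of 59.1 kcal/mol in electronic energy at B3LYP-D3/TZVP in the gas phase (above the separate products, each as the data set optimised it on its own).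

The next question is where the methyl carbon stands at the saddle point. The forecaster expected C3 to be almost equidistant from C2 and O5. It expected C9-O5 to be already substantially stretched, since it thought that the hydroxyl group on C9 and the incoming methyl group on O5 would assist the cleavage.

The geometry of the saddle point shows 2.00 Å for C3-O5 and 2.25 Å for C3-C2 and 1.96 Å for C9-O5 at the transition state. On the forming bond, the forecast of 2.10 Å for C3-O5 came out 0.10 Å too long, which counts as a hit. On the breaking carbon-oxygen bond, the forecast of 1.95 Å for C9-O5 came out 0.01 Å too short, which counts as a hit.

How far has each bond come? On what the following quantities mean: the charges are IAO charges and the bond orders are of Wiberg's kind, in the IAO basis, at B3LYP-D3(BJ)/def2-SVP on the data set's geometries. For the new bond, C3-O5 stands at 46% of its change in bond order at the transition state. For the two breaking bonds, C3-C2 stands at 60% of its change in bond order, and C9-O5 stands at 61% of its change in bond order. On these two, C9-O5 and C3-C2 are about equally far along at the transition state. The bond between the two ring carbons shows a C9-C2 bond order of 1.39 at the transition state. On the whole set, the three forming and breaking bonds have made 56% of their change in bond order on average, and this is a central transition state. The calculation also gives a synchronicity of 0.92 at the transition state.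

The forecaster's polar argument calls for the charges of the ring atoms. The two ends of the breaking carbon-oxygen bond carry a charge of 0.16 e on C9 at the transition state and a charge of -0.36 e on O5. The two ends of the breaking carbon-carbon bond carry a charge of -0.29 e on C3 and a charge of -0.11 e on C2.

Answer: a barrier of 104.9 kcal/mol in electronic energy at B3LYP-D3/TZVP in the gas phase (above the reactant as the data set optimised it on its own); a reaction energy of 45.8 kcal/mol in electronic energy at B3LYP-D3/TZVP in the gas phase (between the molecules of the two sides, each as the data set optimised it on its own).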